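A: Begin with what the forecaster could see. It had the two drawn structures, `N#C[C:9]1(N)[CH:3]=[C:4](N)[NH:7]1` and `[H]/N=C(N)/C=C(/N)C#N`, the list of bonds that change, and the method and medium. It saw nothing of the calculation: no energy, no length, no bond order.

B: And what do the drawings say by themselves?

A: The reactant is a ring of four atoms: C9, C3, C4 and N7. C9 bears an amino group and a cyano group, and C4 bears an amino group. C9-N7 breaks, so the ring opens to a chain. C9-C3 rises to a double bond, C4-C3 drops to a single bond, and C4-N7 rises to a double bond. No atom moves from one place to another.

B: How did the forecaster get from there to a barrier?

A: The forecaster reasoned that opening the small ring and gaining a conjugated chain should release much energy. It thought that the amino and cyano groups on C9 would stabilise the partly cleaved state. The amino group on C4 was expected to feed density toward N7. The forecaster concluded that the barrier should lie below that of a plain hydrocarbon ring of this size.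

B: And the look of the transition state?

A: The forecaster argued that a strongly exothermic step with a stabilised, partly cleaved state should have an early transition state. It expected the breaking bond to be only moderately stretched there.

B: Then the geometry. How long is the breaking bond?

A: The optimised structures have a C9-N7 distance of 1.55 Å at the reactant end of the path and a C9-N7 distance of 2.02 Å at the transition state. For that length, the forecast of 2.05 Å for C9-N7 is 0.03 Å longer than the calculated value and counts as a hit.

B: Which convention applies to the energies?

A: Throughout, barriers are counted from the minimum at the reactant end of the path; unless something else is named they are given in electronic energy, in the gas phase, at M06-2X/def2-TZVP//B3LYP-D3(BJ)/def2-SVP. The calculation finds a barrier in electronic energy above the minimum at the reactant end of the path at M06-2X/def2-TZVP//B3LYP-D3(BJ)/def2-SVP in the gas phase that comes to 15.6 kcal/mol. The blind forecast of 20.0 kcal/mol for the barrier in electronic energy above the minimum at the reactant end of the path at M06-2X/def2-TZVP//B3LYP-D3(BJ)/def2-SVP in the gas phase lies 4.4 kcal/mol over the calculated value.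

B: What lies at the other end of the path?

A: The open chain comes with a reaction energy of -19.7 kcal/mol in electronic energy between the minima at the two ends of the path at M06-2X/def2-TZVP//B3LYP-D3(BJ)/def2-SVP in the gas phase, and the path runs in one stage.

B: How far have the bonds come at the saddle point?

A: A word on definitions: the charges are IAO charges and the bond orders are of Wiberg's kind, in the IAO basis, at B3LYP-D3(BJ)/def2-SVP. The four reacting atoms show a C9-N7 bond order of 0.44 at the transition state, a C9-C3 bond order of 1.12 and a C4-C3 bond order of 1.43. The fourth entry is a C4-N7 bond order of 1.29. By this count, C9-N7 has covered 52% of the way to its product bond order.

B: Where on the path does that place the transition state?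

A: As to its position, the blind forecast that the transition state would be early does not hold: the transition state is central.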